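In `C[C:9]#[C:8][CH2:4][N@+:1](C)(c1ccc(C#N)cc1)[O-:7]>>C[C:9](=[C:8]=[CH2:4])[O:7][N:1](C)c1ccc(C#N)cc1`, the bond C9-O7 has to form and the bond C4-N1 has to break. As drawn, from left to right, this step is a [2,3] shift of propargylamine N-oxides to O-allenyl hydroxylamines.

What else changes in the drawing? C4 is a methylene carbon on N1 and stands next to C8, whose triple bond runs to C9. In the product, C8-C4 rises to a double bond and C9-C8 drops to a double bond, which leaves a chain of three carbons joined by two double bonds.

Which groups sit on the reacting atoms? N1 bears a formal positive charge and carries O7, with its formal negative charge, along with a methyl group and a phenyl ring that has a cyano group para to N1. C9 bears a methyl group. In the product N1 is neutral, and O7 links it to C9.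

How far apart are the reacting atoms at the saddle point? The optimised reactant has C4-N1 at 1.54 Å at the reactant end of the path. The transition state structure has C9-O7 at 2.68 Å and C4-N1 at 1.99 Å at the transition state. At the other end stands C9-O7 at 1.39 Å at the product end of the path.

How far has each bond come in electronic terms? Here the bond orders are of Wiberg's kind, in the IAO basis and the charges are IAO charges, at B3LYP-D3(BJ)/def2-SVP. The saddle point has a C9-O7 bond order of 0.09 at the transition state and a C4-N1 bond order of 0.47. On the scale of the whole change, C9-O7 has covered 9% of the way to its product bond order, while C4-N1 has covered 46% of the way to its product bond order. At the transition state, C4-N1 is further along than C9-O7.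

Where between reactant and product does this point lie? On average the two forming and breaking bonds stand at 27% of their change in bond order at the transition state, with a synchronicity of 0.32 at the transition state. This is an early transition state.

What has happened in the carbon chain by then? The structure has a C8-C4 bond order of 1.26 at the transition state and a C9-C8 bond order of 2.59.

Which atoms show a shift of charge on the way to the saddle point? The oxygen appears as O7 with a charge of -0.69 e at the reactant end of the path and then as O7 with a charge of -0.54 e at the transition state. The methylene carbon appears as C4 with a charge of -0.16 e at the reactant end of the path and then as C4 with a charge of -0.25 e at the transition state.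

What does the motion across the saddle look like? The structure has a single imaginary frequency of 69i cm-1. In that motion, C9-O7 makes up 62% of the stretching of the two forming and breaking bonds in the imaginary mode, and C4-N1 makes up 38% of the stretching of the two forming and breaking bonds in the imaginary mode.

How high is the climb to this point? The setting, unless another is named: electronic energy, ωB97M-V/def2-TZVP//B3LYP-D3(BJ)/def2-SVP, the gas phase, with a barrier measured from the minimum at the reactant end of the path. The calculation gives a barrier of 17.7 kcal/mol at ωB97M-V/def2-TZVP//B3LYP-D3(BJ)/def2-SVP in the gas phase, in electronic energy, above the minimum at the reactant end of the path.

And where does the step end? The path ends with a -21.0 kcal/mol reaction energy at ωB97M-V/def2-TZVP//B3LYP-D3(BJ)/def2-SVP in the gas phase, in electronic energy, between the minima at the two ends of the path.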